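Student: In this rearrangement of `CC(C)(OO)C(=O)O` to `CC1(C)OC1(O)OO`, how do the bonds change along the path, and how high is the climb?

Tutor: Let us begin with what the drawing shows, using the labelled form `C[C:5](C)([O:6]O)[C:3](O)=[O:9]>>C[C:5]1(C)[O:9][C:3]1(O)[O:6]O`. C5 carries two methyl groups, the hydroperoxy oxygen O6 and the carboxyl carbon C3. C3 carries a hydroxyl group and the carbonyl oxygen O9. O6 bears a further oxygen with its hydrogen. In the product O6 sits on C3, and O9 bridges C3 and C5 in a three-membered ring. So C5-O6 breaks, C3-O6 forms, C5-O9 forms, and C3-O9 drops to a single bond. The reacting atoms C3, C5, O6 and O9 make up a ring of four atoms at the transition state.

What would one expect from the structures alone? The forecaster reasoned that the two methyl groups let C5 tolerate partial positive charge while its link to O6 stretches. It therefore expected the loss of C5-O6 to come before the closing of C5-O9, which should form in response. The forecaster judged that the product, a small ring that has given up its carbonyl group, should lie well above the reactant, so the transition state should be late. The forecaster pictured a cation-like region between the breaking and the making of bonds, and so it expected a path in two stages through its single transition state. The forecaster thought that the departure of O6 would get only weak internal help in the gas phase, so the barrier should be very high.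

Now we walk the path. Two conventions are needed: by bond order is meant the Wiberg bond order in the IAO basis, and unless something else is named, an energy here is an electronic energy at B3LYP-D3(BJ)/def2-SVP in the gas phase, and a barrier is counted from the minimum at the reactant end of the path.

Look at a point in the middle of the stretch and ask where O6 stands between its two carbons, and whether O9 has yet moved toward C5. The calculation gives that at 49% of the stretch of the path in which the bonds change the electronic energy at B3LYP-D3(BJ)/def2-SVP in the gas phase is 59.0 kcal/mol above the minimum at the reactant end of the path, with C3-O6 at 1.75 Å (bond order 0.42), C5-O9 at 2.38 Å (0.06), C5-O6 at 2.22 Å (0.38).

Where does the top lie? According to the calculation, the transition state comes at 67% of the stretch of the path in which the bonds change. On its position, the blind forecast that the transition state would be late holds: judged by how far the bond changes have come, the transition state is late.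

The height of that top comes out as a barrier of 65.0 kcal/mol in electronic energy above the minimum at the reactant end of the path at B3LYP-D3(BJ)/def2-SVP in the gas phase. A second level on the same geometries gives a barrier of 68.3 kcal/mol in electronic energy above the minimum at the reactant end of the path at ωB97M-V/def2-TZVP//B3LYP-D3(BJ)/def2-SVP in the gas phase. As for the estimate, the blind forecast of 52.0 kcal/mol for the barrier in electronic energy above the minimum at the reactant end of the path at B3LYP-D3(BJ)/def2-SVP in the gas phase came out 13.0 kcal/mol too low.

Beyond the top, the thing to watch is the closing of the three-membered ring. Near the product end of the stretch the calculation finds that at 99% of the stretch of the path in which the bonds change the electronic energy at B3LYP-D3(BJ)/def2-SVP in the gas phase is 47.3 kcal/mol above the minimum at the reactant end of the path, with C3-O6 at 1.41 Å (bond order 0.91), C5-O9 at 1.70 Å (0.73), C5-O6 at 2.52 Å (0.04).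

Do the bonds change one after the other? For the two bonds at C5, C5-O6 reaches half of its change at 36% of the stretch of the path in which the bonds change, and C5-O9 reaches half of its change at 78% of that stretch. On the sequence, the blind forecast that C5-O6 would change before C5-O9 along the path holds: along the path C5-O9 lags behind C5-O6. For the two new bonds, along the path C3-O6 changes before C5-O9.

That leaves the shape of the path as a whole, and there the blind forecast that the path would run in two stages does not hold: the path runs in one stage.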